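A: Start with the drawing, `[H]/N=[C:9](\C)[CH:8](C)[CH2:7][NH2:4]`. C9 is the imine carbon; it bears a methyl group and is double-bonded to a nitrogen that carries one hydrogen. C8 sits next to it and also bears a methyl group. C7 is a methylene, and N4 is a primary amine nitrogen at the end of the chain.

B: And the products?

A: Propene, `C[CH:8]=[CH2:7]`, and `[H]/N=[C:9](\C)[NH2:4]`, in which N4 sits on C9. Reading the two sides against each other, C9-N4 forms, C9-C8 breaks and N4-C7 breaks. C8-C7 rises to a double bond. At the transition state the reacting atoms make a ring of four atoms, namely N4, C9, C8 and C7.

B: What would somebody say who has only these structures?

A: A forecaster reasoned that the lone pair of N4 would reach for C9 to open the process. It reasoned that the carbon skeleton would respond only once the new bond was largely made. The methyl group on C8 was thought to support a developing alkene, so C9-C8 should give way before N4-C7. The forecaster argued that making a bond ahead of the breaking should put the transition state late. It expected the path to run in two stages through one saddle point. The forecaster judged that a four-centre rearrangement with no charged or metal help should be costly, and that judgement is what its guessed barrier would rest on.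

B: Then walk the path. What do we mean by the quantities?

A: Two conventions. On energies, unless something else is named, an energy here is an electronic energy at B3LYP-D3(BJ)/def2-SVP in the gas phase, and a barrier is counted from the minimum at the reactant end of the path. On bonding, charges are IAO charges and bond orders are Wiberg bond orders in the IAO basis.

B: Where do the three bonds of the ring stand at the start of the stretch?

A: In the calculation, 1% into the stretch of the path in which the bonds change, the electronic energy at B3LYP-D3(BJ)/def2-SVP in the gas phase stands at 22.5 kcal/mol above the minimum at the reactant end of the path; C9-N4 is 2.10 Å long (bond order 0.14), C9-C8 is 1.59 Å long (0.94), N4-C7 is 1.46 Å long (1.01).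

B: Next I want to see the same three bonds at the top. Where is the top?

A: On the location, the transition state lies at 63% of the stretch of the path in which the bonds change. At that place, 63% into the stretch of the path in which the bonds change, the electronic energy at B3LYP-D3(BJ)/def2-SVP in the gas phase stands at 71.7 kcal/mol above the minimum at the reactant end of the path; C9-N4 is 1.51 Å long (bond order 0.88), C9-C8 is 2.19 Å long (0.33), N4-C7 is 1.75 Å long (0.62).

B: How does that bear on the position of the saddle point?

A: The blind forecast that the transition state would be late holds: judged by how far the bond changes have come, the transition state is late.

B: Which bond of the ring moves when?

A: For the new bond and the carbon-carbon bond, along the path C9-N4 changes before C9-C8. For the two bonds at nitrogen, along the path N4-C7 lags behind C9-N4.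

B: That leaves the two breaking bonds against each other.

A: Concerning that pair, the blind forecast that C9-C8 would change before N4-C7 along the path has the numbers leaning in its favour: they put C9-C8 ahead at the transition state, though not by enough on every measure for a firm call.

B: And the number of stages?

A: As to the profile, the forecast that the path would run in two stages does not hold: the path has a single stage.

B: Now the height.

A: The path's own top corresponds to a barrier of 71.7 kcal/mol in electronic energy above the minimum at the reactant end of the path at B3LYP-D3(BJ)/def2-SVP in the gas phase. A single-point energy on the same geometries yields a barrier of 77.3 kcal/mol in electronic energy above the minimum at the reactant end of the path at ωB97M-V/def2-TZVP//B3LYP-D3(BJ)/def2-SVP in the gas phase.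

B: And against the estimate from the structures?

A: For the height, the blind forecast of 55.0 kcal/mol for the barrier in electronic energy above the minimum at the reactant end of the path at B3LYP-D3(BJ)/def2-SVP in the gas phase lies 16.7 kcal/mol under the calculated value.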